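Question: for the step `C[C:5](=O)[O:6][C:8](=O)[C:7](N)=O>>C[C:5](=O)[C:7](N)=O.O=[C:8]=[O:6]`, say which bonds change, describe the transition state, and give the barrier in both directions.

Read the reactant `C[C:5](=O)[O:6][C:8](=O)[C:7](N)=O` as drawn. C5 is the carbonyl carbon of an acetyl group and carries a methyl group, a doubly bonded oxygen and the bridging oxygen O6. O6 joins C5 to C8, so the molecule is a mixed anhydride. C8 is itself a carbonyl carbon, and its remaining neighbour is C7, the carbonyl carbon of a primary amide group. Three carbonyl carbons therefore take part, and every reacting carbon has its own doubly bonded oxygen.

In the products `C[C:5](=O)[C:7](N)=O` and `O=[C:8]=[O:6]`, the acetyl carbon is bonded directly to the amide carbon, and the unit of C8, O6 and the carbonyl oxygen on C8 has become carbon dioxide. One bond, C5-C7, forms. Two bonds break: C8-C7 is lost, and C5-O6 is lost. The bond C8-O6, single in the reactant, rises to a double bond in carbon dioxide. The atoms C5, O6, C8 and C7 form a ring of four atoms at the transition state, with the acetyl group handed from O6 to C7.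

What is open from the drawing alone? How long are the three forming and breaking bonds at the saddle point, which of them has changed by the greatest share, and how high does the saddle point stand?

The RGD1 data set gives the saddle point and the energies: electronic energies at B3LYP-D3/TZVP in the gas phase, each side as the set optimised it, each molecule on its own. Ours, on the set's geometries, are the bond orders (Wiberg, IAO basis) and the IAO charges, at B3LYP-D3(BJ)/def2-SVP. The set assigned the saddle point to this reaction with a trained classifier, and it reports no path followed from it at a DFT level.

The optimised saddle point has C5-C7 at 2.19 Å and C8-C7 at 1.95 Å and C5-O6 at 1.99 Å at the transition state. On the two breaking bonds, the bond orders say that the bond order of C8-C7 at the transition state, 0.42, is larger than that of C5-O6, 0.25. The bond that turns into a double bond appears as C8-O6 with a bond order of 1.50 at the transition state.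

How far has each bond come? For the acetyl-oxygen bond, C5-O6 has made 75% of its change in bond order, and for the bond that releases carbon dioxide, C8-C7 has made 52% of its change in bond order. For the new carbon-carbon bond, C5-C7 has made 27% of its change in bond order. Compared pairwise, C5-O6 is further along than C8-C7 at the transition state, and at the transition state, C5-C7 is less advanced than C8-C7. Over all of them, the three forming and breaking bonds have made 51% of their change in bond order on average at the transition state, and this is a central transition state.

Now the energies. The calculation finds a barrier of 56.9 kcal/mol above the reactant. The two sides are set apart by a -12.3 kcal/mol reaction energy. The way back, insertion of carbon dioxide between the two carbonyl carbons, has a 69.2 kcal/mol reverse barrier above the separate products.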